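Bonds to track in `C[C:7]#[C:9]C.Fc1c(F)c(F)c([S:4][OH:6])c(F)c1F>>C/[CH:7]=[C:9](\C)[S@:4](c1c(F)c(F)c(F)c(F)c1F)=[O:6]`: C7-H6 and C9-S4 are new, O6-H6 is lost.

The step drawn here, read from left to right, is a syn addition of a sulfenic acid to an alkyne over five centres, giving the vinyl sulfoxide.

Partners, for my own reference. `C[C:7]#[C:9]C` is a four-carbon alkyne: C7 and C9 are joined by the triple bond, and each of them carries one methyl group. Swapping C7 and C9 gives the same molecule, and the labels record which carbon takes which partner. `[OH:6][S:4]c1c(F)c(F)c(F)c(F)c1F` is the sulfenic acid: S4 is bonded to O6 and to one carbon of a benzene ring, O6 carries H6, and the other five ring carbons each carry a fluorine.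

Each alkyne carbon takes one new bond: H6 passes from O6 to C7, and C9 takes S4. C7-C9 is drawn triple in the alkyne and double in the product, `C/[CH:7]=[C:9](\C)[S@@:4](=[O:6])c1c(F)c(F)c(F)c(F)c1F`. In that product C7 carries the former H6 and a methyl group, C9 carries S4 and a methyl group, and the two methyl groups are drawn cis across the double bond, with H6 and S4 cis to each other as well. O6 ends up with no hydrogen: the sulfur-oxygen bond is drawn single in the acid and double in the sulfoxide. S4 now bears three groups, namely C9, O6 and the fluorinated ring, and the drawing gives it a defined configuration.

Every barrier is taken from the separated molecules; a solvent model enters by single points alone, on the geometries optimised in the gas phase; the barriers told here are electronic energies, all at B3LYP-D3(BJ)/def2-SVP.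

This step's barrier stands at 12.9 kcal/mol in the gas phase and at 14.9 kcal/mol in a conductor-like polarizable continuum model of acetonitrile: the change of medium shifts the barrier by +2.0 kcal/mol.

In the class as counted, 338 steps, eight of ten shifts lie from +2.3 kcal/mol to +3.7 kcal/mol, around a median of +3.0 kcal/mol; this step is one of the counted; it lies below that span.

Turning to a further step of this class, its barrier in the gas phase plus 3.0 kcal/mol stands for the one in the conductor-like model of acetonitrile; the margin that goes with the estimate is 0.7 kcal/mol, the farthest that the span runs from its median; no error of a continuum model is in that margin, only the spread of the shift.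

Carried out on this step, the rule gives 12.9 kcal/mol plus 3.0 kcal/mol, that is 15.9 kcal/mol; in the conductor-like model of acetonitrile the calculation finds 14.9 kcal/mol; the two lie 1.0 kcal/mol apart, outside the margin; the barrier in the gas phase, left as it is, lies 2.0 kcal/mol from the value computed in the conductor-like model of acetonitrile.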